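`CO/[CH:9]=[CH:8]\[CH:3]=[CH2:7].N#C/[CH:1]=[CH:4]/Cl`

Which groups stand at the reacting atoms? Every member uses the same partner, `N#C/[CH:1]=[CH:4]/Cl`, with a cyano group on C1 and a chlorine on C4. The other partner is a diene with a methylene end at C7 and the varied group at its other end, on C9. The methoxy member brings `C=C/C=C\OC`, the acetoxy member `C=C/C=C\OC(C)=O`, the cyano member `C=C/C=C\C#N` and the chloro member `C=C/C=C\Cl`.

Which bonds change? The methoxy member writes it out: `CO/[CH:9]=[CH:8]\[CH:3]=[CH2:7].N#C/[CH:1]=[CH:4]/Cl>>CO[C@@H:9]1[CH:8]=[CH:3][CH2:7][C@H:4](Cl)[C@H:1]1C#N`. In all four, C7-C4 forms and C9-C1 forms, and the reacting atoms make a ring of six atoms at the transition state. C3-C8 rises to a double bond. C7-C3, C8-C9 and C4-C1 each drop to a single bond.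

What differs from member to member? The varied group sits directly on C9, a reacting atom that takes up a new bond to C1. The methoxy and acetoxy members join C9 to an oxygen, and that oxygen carries a methyl group in one and an acetyl group in the other. The cyano member joins C9 to a carbon, and the chloro member joins it to a chlorine.

What should the group on C9 do to the barrier? The forecaster reasoned that the cyano group and the chlorine would make the dienophile electron-poor. It reasoned that an electron-rich diene would react with a lower barrier and that an electron-poor diene would face a slower, mismatched addition. The forecaster expected that the methoxy group would donate most strongly and that its member would have the lowest barrier. The forecaster argued that the ester carbonyl would weaken the donation of the acetoxy oxygen and that this member would come second. The forecaster judged that the chlorine would leave the diene roughly neutral and that its member would come third. The cyano group should make the diene electron-poor, and the forecaster expected that this member would have the highest barrier.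

How high are the barriers? From here on, energies are given in electronic energy at ωB97M-V/def2-TZVP//B3LYP-D3(BJ)/def2-SVP in the gas phase, unless something else is named, and a barrier is counted from the separated molecules. The blind forecast that the barriers would rise in the order the methoxy member, the acetoxy member, the chloro member and the cyano member does not hold: in rising order of the barrier in electronic energy above the separated molecules at ωB97M-V/def2-TZVP//B3LYP-D3(BJ)/def2-SVP in the gas phase: the methoxy member, 20.9 kcal/mol, and the acetoxy member, 21.2 kcal/mol, about the same; the cyano member, 24.8 kcal/mol; the chloro member, 26.3 kcal/mol. Computed, the four members span a range of 5.4 kcal/mol between the lowest and the highest value of the barrier in electronic energy above the separated molecules at ωB97M-V/def2-TZVP//B3LYP-D3(BJ)/def2-SVP in the gas phase in the series.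

Now the reaction energies in the calculation. In rising order of the reaction energy in electronic energy between the separate, relaxed molecules of the two sides at ωB97M-V/def2-TZVP//B3LYP-D3(BJ)/def2-SVP in the gas phase: the acetoxy member, -47.3 kcal/mol, and the chloro member, -46.4 kcal/mol, about the same; the methoxy member, -44.9 kcal/mol; the cyano member, -41.5 kcal/mol. Does the reaction energy go along with the barrier here? Among the four members, in two of the four pairs that differ in both, the lower barrier in electronic energy above the separated molecules at ωB97M-V/def2-TZVP//B3LYP-D3(BJ)/def2-SVP in the gas phase goes with the lower reaction energy between the separate, relaxed molecules of the two sides, in the other two with the higher: the two do not go one way together; in one further pair the barrier differs though the reaction energy does not.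

How long is the first of the new bonds at the transition state? In the optimised structures, in rising order of the length of C7-C4 at the transition state: the cyano member, 2.11 Å, and the methoxy member, 2.11 Å, about the same; the acetoxy member, 2.16 Å, and the chloro member, 2.17 Å, about the same. Does the C7-C4 distance go along with the barrier? Among the four members, in two of the three pairs that differ in both, the lower barrier in electronic energy above the separated molecules at ωB97M-V/def2-TZVP//B3LYP-D3(BJ)/def2-SVP in the gas phase goes with the shorter C7-C4 distance at the transition state, in the other one with the longer: the two do not go one way together; in two further pairs the barrier differs though that distance does not.

The other new bond is C9-C1. In the same structures, in rising order of the length of C9-C1 at the transition state: the acetoxy member, 2.32 Å, and the chloro member, 2.33 Å, about the same; the cyano member, 2.39 Å, and the methoxy member, 2.42 Å, about the same. Does the C9-C1 distance go along with the barrier? Among the four members, in two of the three pairs that differ in both, the lower barrier in electronic energy above the separated molecules at ωB97M-V/def2-TZVP//B3LYP-D3(BJ)/def2-SVP in the gas phase goes with the longer C9-C1 distance at the transition state, in the other one with the shorter: the two do not go one way together; in two further pairs the barrier differs though that distance does not.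

How far has each new bond come at the transition state? For this question, bond orders are Wiberg bond orders in the IAO basis, at B3LYP-D3(BJ)/def2-SVP. The transition state is early in all four members. C7-C4 stands at 46% of its change in bond order at the transition state of the methoxy member, and C9-C1 stands at 28% of its change in bond order. Turning to the acetoxy member, C7-C4 stands at 42% of its change in bond order at the transition state of the acetoxy member, and C9-C1 stands at 31% of its change in bond order. For the cyano member, C7-C4 stands at 45% of its change in bond order at the transition state of the cyano member, and C9-C1 stands at 30% of its change in bond order. In the chloro member, C7-C4 stands at 40% of its change in bond order at the transition state of the chloro member, and C9-C1 stands at 32% of its change in bond order.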